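How high is the barrier when the anionic oxygen of the substrate pushes chloride off the chloroacetamide? We write the step out in full, with labels on the reacting atoms: `S=c1ccn(-c2nc(-c3ccccc3)sc2-c2ccccc2)[c:7]([O-:8])n1.CNC(=O)[CH2:4][Cl:2]>>CNC(=O)[CH2:4][O:8][c:7]1nc(=S)ccn1-c1nc(-c2ccccc2)sc1-c1ccccc1.[Cl-:2]`. The change drawn is a substitution of halide by an aryloxide.

Let us read the left-hand side slowly. In the substrate the negative charge stands on O8, and O8 is bonded to C7. C7 is a member of a six-membered ring that holds two nitrogens, and it lies between them. One of those nitrogens carries a five-membered ring with sulfur and nitrogen in it and two phenyl groups on it. A further ring carbon, next to the second nitrogen, bears a doubly bonded sulfur. In the chloroacetamide, C4 is a methylene carbon, bonded to Cl2 and to the carbonyl carbon of an amide whose nitrogen bears a methyl group. On the right-hand side O8 is bonded to C4, and chloride stands alone. O8-C4 forms, and C4-Cl2 breaks. Both bonds meet at C4, and that carbon is where we look.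

We leave the answers open for now. How long are these two bonds at the transition state? What bond orders do they carry there? What bond order does O8-C7 have? What angle do O8, C4 and Cl2 make? And which partner gives up electrons?

Lengths come in three pictures. The chloroacetamide has C4-Cl2 of length 1.79 Å in the path's first minimum. The saddle point shows an O8-C4 length of 1.84 Å and C4-Cl2 at 2.46 Å at the saddle point. The product has an O8-C4 separation of 1.44 Å at the path's end.

Now the bonding at the transition state. Bond orders (Wiberg) and charges were computed with GFN2-xTB. The two reacting bonds appear as O8-C4 with a bond order of 0.47 in the transition state and C4-Cl2 with a bond order of 0.34. O8 keeps its bond to C7, and the computed structure shows O8-C7 with a bond order of 1.34. The three atoms around C4 make an angle O8-C4-Cl2 of 168° at the saddle point.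

On the electrons, the substrate has given up charge at the transition state, and the chloroacetamide has taken up charge at the transition state.

That brings us back to our opening question. The neural network potential OrbMol v2 provided the coordinates and energies. Gas-phase free energy (1 atm, 298 K, low modes treated after Grimme) is meant, measured from the isolated molecules, except where stated. For this step the calculation gives a barrier of 21.8 kcal/mol. Where does the step come out? The two sides as drawn are separated by an 18.3 kcal/mol reaction energy, between the separated, relaxed molecules of the two sides. A single starting conformer stands behind the barrier. The potential mimics ωB97M-V in def2-TZVPD. In a polar solvent, which stabilises the halide ion, such an alkylation as a rule runs downhill; the uphill reaction energy holds for the gas phase.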